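We chalk up the step as drawn: `C/[C:2](CC#N)=[S+:7]\[O-:1].COC(=O)[CH:5]=[CH2:8]>>COC(=O)[C@@H:5]1[C@@:2](C)(CC#N)[S:7][O:1][CH2:8]1`. The forecaster thought of the molecule on the left as a three-atom unit running from C2 through S7 to O1. It pictured that unit adding across the double bond on the right.

The step drawn here, read from left to right, is a 1,3-dipolar cycloaddition of a sulfine (a thiocarbonyl oxide) to an alkene. Partner A is `C/[C:2](CC#N)=[S+:7]\[O-:1]`, which bears O1, C2 and S7, and partner B is `[CH2:8]=[CH:5]C(=O)OC`, which bears C5 and C8.

Let us read the drawing slowly. C2 bears a methyl group and a cyanomethyl group, C5 bears the ester group, and C8 is the methylene end. S7 carries the positive formal charge and O1 the negative one. Two bonds form, C2-C5 and O1-C8, and five atoms close into a ring: C2, S7, O1, C8 and C5. The double bond C5-C8 drops to a single bond, and C2-S7 drops to a single bond too.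

The forecaster reasoned that O1 would be the nucleophilic end of partner A. It reasoned that the ester group would pull density from C8 and leave that end of partner B electrophilic. The forecaster expected O1-C8 to be the shorter of the forming bonds at the transition state. It expected C2-C5 to stay long, since two substituted centres would have to meet there. The forecaster judged partner A a modest dipole and partner B only moderately activated. It reasoned that forming two bonds, one of them at a carbon on its way to being quaternary, would cost entropy. From those costs the forecaster inferred a figure for the barrier. One would expect a central transition state midway between the separated partners and the ring.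

Now we go to the calculation, one question at a time. What sort of point stands at the top of the path? The saddle point carries a single imaginary frequency of 427i cm-1. Over the whole path, along the path the bonds change in one stage.

How long are the two new contacts up there? In the optimised structure we find a C2-C5 distance of 2.38 Å at the transition state, and the forecast of 2.40 Å for C2-C5 is 0.02 Å longer than the calculated value and counts as a hit. Turning to the carbon-oxygen contact, the calculation has an O1-C8 distance of 1.99 Å. The forecast of 2.05 Å for O1-C8 is 0.06 Å longer than the calculated value and counts as a hit. The path then ends at the ring, with a C2-C5 distance of 1.56 Å at the product end of the path and an O1-C8 distance of 1.43 Å.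

Next we want the bond orders. Bond orders are Wiberg bond orders in the IAO basis and charges are IAO charges, at B3LYP-D3(BJ)/def2-SVP. How far have the new bonds come? At the saddle point we read a bond order of 0.30 for C2-C5 at the transition state and a bond order of 0.43 for O1-C8. The bonds already present in the partners show a bond order of 1.30 for C2-S7, a bond order of 1.44 for C5-C8 and a bond order of 1.10 for S7-O1. C2-C5 has made 32% of its change in bond order, and O1-C8 has made 43% of its change in bond order. On average the two forming bonds stand at 38% of their change in bond order, and the step has a synchronicity of 0.84 at the transition state. The blind forecast that the transition state would be central does not hold: this is an early transition state.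

What about charge passing between the molecules? We see a net charge of 0.01 e on partner A at the transition state and a net charge of -0.01 e on partner B at the transition state.

Now we come to the energies. The level is ωB97M-V/def2-TZVP//B3LYP-D3(BJ)/def2-SVP in the gas phase and the energies are given in free energy (harmonic, 1 M), unless something else is named; a barrier is counted from the separated molecules. What does it cost to reach the saddle point? The 19.1 kcal/mol of electronic energy to distort partner A, the 9.2 kcal/mol of electronic energy to distort partner B and the electronic interaction energy of -19.7 kcal/mol between them add up to the barrier of 8.6 kcal/mol in electronic energy above the separated molecules at B3LYP-D3(BJ)/def2-SVP in the gas phase. For the step from end to end, the calculation has a -14.5 kcal/mol reaction energy in free energy (harmonic, 1 M) between the separate, relaxed molecules of the two sides at ωB97M-V/def2-TZVP//B3LYP-D3(BJ)/def2-SVP in the gas phase.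

Last comes the free-energy barrier, and on the geometries optimised at B3LYP-D3(BJ)/def2-SVP, the saddle point's and those of the minima on both sides, the barrier in free energy (harmonic, 1 M) above the separated molecules in the gas phase comes to 22.4 kcal/mol at B3LYP-D3(BJ)/def2-SVP, 27.4 kcal/mol at M06-2X/6-311+G(d,p), 22.4 kcal/mol at PBE0-D3(BJ)/def2-SVP, 30.9 kcal/mol at PBE0-D3(BJ)/def2-TZVP and 34.0 kcal/mol at ωB97M-V/def2-TZVP. The blind forecast of 27.0 kcal/mol for the barrier in free energy (harmonic, 1 M) above the separated molecules at ωB97M-V/def2-TZVP//B3LYP-D3(BJ)/def2-SVP in the gas phase lies 7.0 kcal/mol under the calculated value. The transition state computed for this step is the exo one.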